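The bonds that have to be made in `C[CH:4]=[C:8]=O.O=[N+]([O-])c1cccc([CH:7]=[O:1])c1>>C[C@H:4]1[C:8](=O)[O:1][C@@H:7]1c1cccc([N+](=O)[O-])c1` are C4-C7 and C8-O1. The step drawn here, read from left to right, is a [2+2] cycloaddition of a ketene with a carbonyl compound to a beta-lactone.

Two molecules stand on the left of the arrow. The ketene `C[CH:4]=[C:8]=O` is methylketene. Its C8 is the central carbon of the cumulated chain, double-bonded to C4 on one side and to its oxygen on the other. C4 is the end of that chain and bears one methyl group and one hydrogen. The second molecule, `[O:1]=[CH:7]c1cccc([N+](=O)[O-])c1`, is a benzaldehyde. C7 is its formyl carbon, bearing one hydrogen and the benzene ring, and O1 is its formyl oxygen, double-bonded to C7 and bonded to nothing else. A nitro group stands on the benzene ring, meta to the ring carbon that bears C7.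

One molecule stands on the right of the arrow: `C[C@H:4]1[C:8](=O)[O:1][C@@H:7]1c1cccc([N+](=O)[O-])c1`, with a four-membered ring of three carbons and one oxygen. The atoms of that ring are C4, C8, O1 and C7. No atom leaves its partner in this step. C4-C8 drops to a single bond. C7-O1 drops to a single bond. C8 now bears O1 and its carbonyl oxygen, an ester group closed upon itself. C4 and C7 are stereocentres of the product, each drawn with a defined configuration.

Each reaction energy is taken between the separate, relaxed molecules of the two sides; all energies are electronic energies in the gas phase; one set of geometries, optimised at B3LYP-D3(BJ)/def2-SVP, serves both levels. From B3LYP-D3(BJ)/def2-SVP to B3LYP-D3(BJ)/def2-TZVP this step's reaction energy goes from -30.5 kcal/mol to -24.9 kcal/mol; that is a shift of +5.6 kcal/mol. Over 383 counted steps of this class, the shift has a median of +6.3 kcal/mol, eight of ten from +5.4 kcal/mol to +7.4 kcal/mol; this step, one of those counted, lies inside that span. As to a further step of the class, the reaction energy at B3LYP-D3(BJ)/def2-TZVP is estimated as the one at B3LYP-D3(BJ)/def2-SVP plus 6.3 kcal/mol, give or take 1.1 kcal/mol (how far that span reaches from its median); such a margin covers the move from one level to the other and says nothing of the error left at the second. This step by the rule: -30.5 kcal/mol plus 6.3 kcal/mol comes to -24.2 kcal/mol, where B3LYP-D3(BJ)/def2-TZVP gives -24.9 kcal/mol, 0.7 kcal/mol away, inside the margin. On the same geometries the more reliable ωB97M-V/def2-TZVP gives this step a reaction energy of -32.2 kcal/mol.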